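Which bonds are new and which are gone, between which labelled atoms, in the step `[Cl:5][C:8][Cl:3].COc1ccc(C(C)(C)[C:7]#[CH:6])cc1>>COc1ccc(C(C)(C)[C:7]2=[CH:6][C@@:8]2([Cl:5])[Cl:3])cc1`? C8 on the left carries two chlorine atoms, Cl5 and Cl3, and these are its only two neighbours. C6 carries one hydrogen and stands at the end of the triple bond C6-C7. C7 carries a carbon that bears two methyl groups and a benzene ring, and that benzene ring has a methoxy group at the position opposite its point of attachment. The step drawn here, read from left to right, is an addition of a singlet carbene to an alkyne (a cyclopropene forms). The left side holds two separate molecules, the three-atom carbene and the alkyne with its side chain. The right side holds one molecule, and that molecule contains a three-membered ring. Its ring atoms are C6, C7 and C8. C8-C6 is a new bond and C8-C7 is a new bond, and C8 is the atom that the two new bonds share. Two bonds form in the step as drawn, and no bond is gone from the drawing. C6-C7 is drawn triple on the left and double on the right, where it is the one double bond of the small ring. C6 has two neighbours on the left and three on the right: C7, C8 and its hydrogen. C7 has two neighbours on the left and three on the right: C6, C8 and the side-chain carbon. C8 has two neighbours on the left and four on the right: Cl5, Cl3, C6 and C7. The two levels differ in how the energy is computed, not in the structures: the geometries are those of B3LYP-D3(BJ)/def2-SVP; by reaction energy is meant the difference between the separate, relaxed molecules of the two sides; the comparison is of electronic energies in the gas phase. At B3LYP-D3(BJ)/def2-SVP this step's reaction energy is -74.9 kcal/mol; at ωB97M-V/def2-TZVP it is -68.9 kcal/mol: the reaction energy shifts by +6.0 kcal/mol. For this class (239 counted steps), the same change of level shifts the reaction energy by +6.1 kcal/mol in the median, by +5.0 kcal/mol to +7.3 kcal/mol in eight of ten; among those counted, this step lies inside that span. Given a further step of the class, the reaction energy at ωB97M-V/def2-TZVP is estimated as the one at B3LYP-D3(BJ)/def2-SVP plus 6.1 kcal/mol; 1.2 kcal/mol is the margin, that span's farthest reach from its median; such a margin covers the move from one level to the other and says nothing of the error left at the second. On this step: -74.9 kcal/mol plus 6.1 kcal/mol gives -68.8 kcal/mol; at ωB97M-V/def2-TZVP the calculation gives -68.9 kcal/mol; the two values lie 0.1 kcal/mol apart, inside the margin.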